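Let us begin at the reactant end of the path, with the two structures side by side on the board. Here is the reaction as drawn: `O=C1CC[N+:4](=[CH2:7])[N-:9]1.COC(OC)[C:8]#[CH:2]>>COC(OC)[C:8]1=[CH:2][N:9]2C(=O)CC[N:4]2[CH2:7]1`. The step drawn here, read from left to right, is a 1,3-dipolar cycloaddition of an azomethine imine to an alkyne.

The left-hand molecule is a five-membered ring that holds a carbonyl group, two methylene groups and two nitrogen atoms joined to each other. These nitrogens are N4 and N9. N4 carries the formal positive charge and a double bond out of the ring to the methylene carbon C7. N9 carries the formal negative charge and is bonded to the carbonyl carbon. The right-hand molecule is an alkyne: C2 bears a hydrogen, and C8 bears a carbon with two methoxy groups.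

Now we read the product side. Two bonds form, C7-C8 and N9-C2. C7-N4 drops to a single bond, C8-C2 is a double bond in the product, and neither nitrogen has a formal charge there. The product has two five-membered rings that share a nitrogen-nitrogen bond. The carbonyl group and the two methoxy groups stand unchanged on both sides of the arrow. On the board we draw one dashed line from C7 to C8 and another from N9 to C2, and these two lines are what we watch.

We fix our terms for the walk along the path: energies are given in electronic energy at B3LYP-D3(BJ)/def2-SVP in the gas phase and a barrier is counted from the complex of the two partners, unless something else is named. In the same way, by bond order is meant the Wiberg bond order in the IAO basis, by charge the IAO charge. Along the path the bonds change in one stage.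

We put our marker on the two dashed lines, C7 to C8 and N9 to C2: once 3% of the stretch of the path in which the bonds change lies behind, the electronic energy at B3LYP-D3(BJ)/def2-SVP in the gas phase has come to 7.4 kcal/mol above the complex of the two partners; C7-C8 measures 2.71 Å (bond order 0.06), N9-C2 measures 2.55 Å (0.07).

Where does the transition state lie? The transition state lies at 39% of the stretch of the path in which the bonds change. How high is it? The calculation finds a barrier of 13.6 kcal/mol in electronic energy above the complex of the two partners at B3LYP-D3(BJ)/def2-SVP in the gas phase. Beside it stands a barrier of 15.7 kcal/mol in electronic energy above the complex of the two partners at ωB97M-V/def2-TZVP//B3LYP-D3(BJ)/def2-SVP in the gas phase. How far have the two forming bonds come at that saddle point? Early or late is judged here by the bond orders: on average the two forming bonds have come 28% of their way at the transition state (early under 40%, late over 60%), which makes it early; the place on the way, in per cent of the stretch, is a second measure.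

We go back to our two dashed lines, C7 to C8 and N9 to C2, at a point past the saddle: once 50% of the stretch of the path in which the bonds change lies behind, the electronic energy at B3LYP-D3(BJ)/def2-SVP in the gas phase has come to 11.6 kcal/mol above the complex of the two partners; C7-C8 measures 2.04 Å (bond order 0.51), N9-C2 measures 2.12 Å (0.42).

The path goes on beyond the point at 50% of that stretch: the energy there is still 64.9 kcal/mol above the minimum at the product end of the path. For the step as a whole we write down a reaction energy of -53.3 kcal/mol in electronic energy between the minima at the two ends of the path at B3LYP-D3(BJ)/def2-SVP in the gas phase.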